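`CC(C)/[CH:8]=[S+:5]/[O-:2].C[C:6](C(F)F)=[CH2:1]`

As drawn, the reacting carbon C8 of `CC(C)/[CH:8]=[S+:5]/[O-:2]` carries one hydrogen and an isopropyl group and is double-bonded to S5, which bears a formal positive charge and is joined to O2, with its formal negative charge; the alkene `[CH2:1]=[C:6](C)C(F)F` has a methylene end at C1, while C6 carries a methyl group and a difluoromethyl group. The whole step, with labels on the reacting atoms, is `CC(C)/[CH:8]=[S+:5]/[O-:2].C[C:6](C(F)F)=[CH2:1]>>CC(C)[C@@H:8]1[S:5][O:2][C@:6](C)(C(F)F)[CH2:1]1`. As drawn, from left to right, this step is a 1,3-dipolar cycloaddition of a sulfine (a thiocarbonyl oxide) to an alkene. This sulfine has two forms, and this step starts from the one with the larger group on carbon across from the oxygen; its barrier and reaction energy count from that form alone. Two bonds form: C8-C1 joins the isopropyl-bearing carbon of the sulfine to the methylene end of the alkene, and O2-C6 joins the sulfine oxygen to the carbon with the methyl and difluoromethyl groups. C8-S5 drops to a single bond, and C1-C6 drops to a single bond. At the transition state the reacting atoms form a ring of five atoms, and the shape is exo, with the methyl group on C6 as the reference group. The product has a five-membered ring, uncharged at S5 and O2, with C8 and C6 as stereocentres. In this class two molecules meet at the saddle point; its barriers here are measured from the separated molecules, at B3LYP-D3(BJ)/def2-SVP, gas phase, on that level's own geometries and harmonic frequencies. At absolute zero the vibrations still hold energy, the zero-point energy; its change up to the saddle point corrects the electronic barrier. A correction of +1.3 kcal/mol leads from this step's barrier of 5.2 kcal/mol in electronic energy to 6.5 kcal/mol with zero-point energy. Over 491 counted steps of the class: a median correction of +1.5 kcal/mol, +1.3 kcal/mol to +1.8 kcal/mol for four in five; this step's correction lies at the lower end of that range. The rule to carry over: electronic barrier plus 1.5 kcal/mol gives the barrier with zero-point energy, within 0.3 kcal/mol for at least four in five counted steps. Here: 5.2 kcal/mol plus 1.5 kcal/mol makes 6.7 kcal/mol, against 6.5 kcal/mol computed: 0.2 kcal/mol apart, inside the margin. A basis as small as def2-SVP describes oxidised sulfur poorly. B3LYP-D3(BJ)/def2-SVP puts this step's electronic barrier too low: on the same geometries ωB97M-V/def2-TZVP gives 16.9 kcal/mol.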